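A small lactam ring opening out into an oxazolone ring: that was what the forecaster thought on seeing `CC1(C(N)=O)NC1=O` go to `Cc1[nH]c(=O)oc1N`. With labels on the reacting atoms the step reads `C[C:4]1([C:9](N)=[O:7])N[C:3]1=O>>C[c:4]1[nH][c:3](=O)[o:7][c:9]1N`.

The drawing itself is quickly told. C4 carries a methyl group and a carboxamide group, whose carbonyl carbon is C9 and whose oxygen is O7. C4 is also tied to the lactam carbonyl carbon C3, directly and through the ring nitrogen. In the step C3-O7 forms and C3-C4 breaks. The nitrogen stays bonded to C3 and to C4, so the product ring runs through C4, C9, O7, C3 and that nitrogen, five atoms in all. In the drawn product C9-O7 drops to a single bond and C9-C4 rises to a double bond. The methyl group and the amino group on C9 stay where they are, and no hydrogen changes its place.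

The forecaster reasoned that the acyl carbon migrates from carbon onto oxygen in a single motion. It expected a large driving force from opening the small ring and from the planar, conjugated product, and it argued that such a driving force would keep the transition state from lying late. Against that, the forecaster judged that breaking a carbon-carbon bond while making a carbon-oxygen bond should be costly in itself. It reasoned that the migrating carbon would have to hold two partial bonds at once, that the amide oxygen should be a weak nucleophile, and that the two partial bonds would be squeezed into a small cyclic arrangement. The forecaster thought the relief from ring opening could not pay for this cost, since the new bond would trail the breaking one. For the geometry it expected the old bond to be stretched clearly past a normal length and the new one to be roughly midway in its making. Both distances should then lie about midway between their reactant and product values, and from this the forecaster concluded that the transition state would be central.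

Now the calculation, beginning with the geometry. The reacting atoms C3, C4, C9 and O7 form a ring of four atoms at the transition state. The breaking bond starts as C3-C4 measuring 1.49 Å at the reactant end of the path, and the optimised saddle point has C3-C4 measuring 2.03 Å at the transition state. The forecast of 2.10 Å for C3-C4 was 0.07 Å too long, which counts as a hit. The new bond appears there as C3-O7 measuring 2.07 Å, on its way to C3-O7 measuring 1.38 Å at the product end of the path. On this distance, the blind forecast of 2.02 Å for C3-O7 at the transition state was 0.05 Å too short, which counts as a hit.

How far has each bond come in electronic terms? A word on definitions: bond orders are Wiberg bond orders in the IAO basis and charges are IAO charges. The saddle point shows C3-O7 with a bond order of 0.24 at the transition state and C3-C4 with a bond order of 0.24. Set against the end points, C3-C4 has made 74% of its change in bond order, while C3-O7 has made 23% of its change in bond order. The carboxamide unit responds as well, with C9-O7 with a bond order of 1.39 and C9-C4 with a bond order of 1.24. The migrating carbon begins as C3 with a charge of 0.46 e at the reactant end of the path and is found as C3 with a charge of 0.57 e at the transition state. Across the pair, on average the two forming and breaking bonds stand at 48% of their change in bond order. As for where the saddle point lies on the path, the blind forecast that the transition state would be central holds: this is a central transition state.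

That leaves the energies, and the convention for them: unless something else is named, an energy here is an electronic energy at B3LYP-D3(BJ)/def2-SVP in the gas phase, and a barrier is counted from the minimum at the reactant end of the path. The end points are separated by a reaction energy in electronic energy between the minima at the two ends of the path at B3LYP-D3(BJ)/def2-SVP in the gas phase that comes to -25.2 kcal/mol. In the calculation the path runs in one stage, and the climb to its one saddle point is a 28.8 kcal/mol barrier in electronic energy above the minimum at the reactant end of the path at B3LYP-D3(BJ)/def2-SVP in the gas phase. The blind forecast of 37.0 kcal/mol for the barrier in electronic energy above the minimum at the reactant end of the path at B3LYP-D3(BJ)/def2-SVP in the gas phase was 8.2 kcal/mol too high.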